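Look first at what sits on the reacting atoms in `[CH:9]#[N+:5][CH2-:3].CC(=O)N(C)C[C:1]#[CH:8]>>CC(=O)N(C)C[C:1]1=[CH:8][CH:9]=[N:5][CH2:3]1`. In the smaller partner, `[CH:9]#[N+:5][CH2-:3]`, C3 is a methylene end with the formal negative charge. It is bonded to N5, which has the formal positive charge. C9 has one hydrogen and nothing else besides its triple bond to N5. In the other partner, `[CH:8]#[C:1]CN(C)C(C)=O`, C8 is the terminal carbon of the alkyne and has one hydrogen. C1, across the triple bond C8-C1 from it, has a methylene group, and that methylene leads on to an amide nitrogen with a methyl and an acetyl group on it.

As drawn, from left to right, this step is a 1,3-dipolar cycloaddition of a nitrile ylide to an alkyne.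

What does the drawing itself commit to? On the right, C9-C8 forms and C3-C1 forms, so each end of the smaller partner has met a carbon of the alkyne: C9 meets C8, and C3 meets C1. The ring in the drawn product has five members. C8-C1 and N5-C9 are each drawn triple on the left and double on the right, and N5-C3 is drawn single on both sides. Timing and cost stay open, and a sceptic takes neither from a drawing.

From here on, what follows is electronic energy at B3LYP-D3(BJ)/def2-SVP in the gas phase wherever nothing else is named, with each barrier counted from the complex of the two partners. Throughout, the bond orders are of Wiberg's kind, in the IAO basis and the charges are IAO charges.

Where along the way does the transition state stand? The transition state comes at 26% of the stretch of the path in which the bonds change. How far apart are C9 and C8 on the climb, and C3 and C1? In the calculation, at 25% of the stretch of the path in which the bonds change the electronic energy at B3LYP-D3(BJ)/def2-SVP in the gas phase is 12.1 kcal/mol above the complex of the two partners, with C9-C8 at 2.44 Å (bond order 0.21), C3-C1 at 2.51 Å (0.19). How high is the transition state? The climb comes out as a barrier of 12.1 kcal/mol in electronic energy above the complex of the two partners at B3LYP-D3(BJ)/def2-SVP in the gas phase. Right beside it stands a barrier of 13.3 kcal/mol in electronic energy above the complex of the two partners at ωB97M-V/def2-TZVP//B3LYP-D3(BJ)/def2-SVP in the gas phase.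

Is either new bond further along than its partner at the transition state? At the transition state, C9-C8 and C3-C1 are about equally far along. One snapshot can mislead, so ask of the whole path: do C3-C1 and C9-C8 change together, or one after the other? Along the path C3-C1 and C9-C8 change together. And where does each bond reach the midpoint of its change? C9-C8 reaches half of its change at 50% of the stretch of the path in which the bonds change, and C3-C1 reaches half of its change at 49% of that stretch. The path runs in one stage.

What do C9-C8 and C3-C1 look like towards the close of the stretch? At 97% of the stretch of the path in which the bonds change the electronic energy at B3LYP-D3(BJ)/def2-SVP in the gas phase is 69.7 kcal/mol below the complex of the two partners, with C9-C8 at 1.58 Å (bond order 1.03), C3-C1 at 1.67 Å (0.95).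

Note that the point at 97% of that stretch is not the path's end: its energy stands 17.8 kcal/mol above the minimum at the product end of the path. The calculation finds a reaction energy in electronic energy between the minima at the two ends of the path at B3LYP-D3(BJ)/def2-SVP in the gas phase that comes to -87.5 kcal/mol.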